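In the reactant of `CO[C:3]1=[C:4](OC)[C@H:7]2CC[C@@H:5]1[C:6]2=[O:9]>>CO[C:3]1=[CH:5]CC[CH:7]=[C:4]1OC.[C-:6]#[O+:9]`, methoxy groups sit on C3 and C4, the two ends of a carbon-carbon double bond. C3 is bonded to C5 and C4 to C7. These two bridgehead carbons both hold C6, the carbonyl carbon, and a chain of two methylene groups links them as well. The bonds C7-C6 and C5-C6 break. C6-O9 rises to a triple bond. C7-C4 and C3-C5 each rise to a double bond, and C4-C3 drops to a single bond. The step drawn here, read from left to right, is a cheletropic loss of carbon monoxide from a cyclic ketone to a diene.

The forecaster pictured the two bonds to C6 stretching together. It reasoned that this should cost less than a typical thermal cleavage of a sigma bond. It argued that two bonds loosening at once should still demand a clear climb. The forecaster reasoned that the methoxy groups should lift the energy of the alkene pi system and should strengthen its contact with the breaking bonds. One would also expect the bridge to release all its stored energy on reaching the diene. The forecaster expected the very strong triple bond of carbon monoxide and the new conjugation to add to that gain. The reaction should therefore be clearly downhill in electronic energy.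

Now the height of the climb. Barriers are counted from the reactant at its lowest located minimum; unless something else is named they are given in electronic energy, in the gas phase, at ωB97M-V/def2-TZVP//B3LYP-D3(BJ)/def2-SVP. The step faces a barrier in electronic energy above the reactant at its lowest located minimum at ωB97M-V/def2-TZVP//B3LYP-D3(BJ)/def2-SVP in the gas phase that comes to 38.2 kcal/mol. The blind forecast of 28.0 kcal/mol for the barrier in electronic energy above the reactant at its lowest located minimum at ωB97M-V/def2-TZVP//B3LYP-D3(BJ)/def2-SVP in the gas phase came out 10.2 kcal/mol too low.

The path also has a starting point of its own, and from there the step shows a barrier in electronic energy above the minimum at the reactant end of the path at ωB97M-V/def2-TZVP//B3LYP-D3(BJ)/def2-SVP in the gas phase that comes to 35.5 kcal/mol.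

The same geometries serve for a set of other levels: the barrier in electronic energy above the reactant at its lowest located minimum in the gas phase, always with the saddle point and the minima on both sides as optimised at B3LYP-D3(BJ)/def2-SVP, comes to 35.2 kcal/mol at B3LYP-D3(BJ)/def2-SVP, 33.5 kcal/mol at B3LYP-D3(BJ)/6-31G(d), 35.9 kcal/mol at M06-2X/6-311+G(d,p), 41.4 kcal/mol at PBE0-D3(BJ)/def2-SVP and 38.2 kcal/mol at ωB97M-V/def2-TZVP. Set against the level of the geometries, the comparison runs through three methods. Going from B3LYP-D3(BJ)/def2-SVP to B3LYP-D3(BJ)/6-31G(d)//B3LYP-D3(BJ)/def2-SVP, in electronic energy in the gas phase, lowers the barrier, counted from the reactant at its lowest located minimum, by 1.7 kcal/mol. Going from B3LYP-D3(BJ)/def2-SVP to M06-2X/6-311+G(d,p)//B3LYP-D3(BJ)/def2-SVP, in electronic energy in the gas phase, moves the barrier, counted from the reactant at its lowest located minimum, by 0.7 kcal/mol, which counts as about the same. Going from B3LYP-D3(BJ)/def2-SVP to PBE0-D3(BJ)/def2-SVP//B3LYP-D3(BJ)/def2-SVP, in electronic energy in the gas phase, raises the barrier, counted from the reactant at its lowest located minimum, by 6.1 kcal/mol.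

Continuum solvent comes last. Going from the gas phase to a conductor-like polarizable continuum model of toluene at B3LYP-D3(BJ)/def2-SVP, in electronic energy, moves the barrier, counted from the reactant at its lowest located minimum, by 0.0 kcal/mol, which counts as about the same. Going from the gas phase to the SMD (solvation model based on density) continuum model of toluene at B3LYP-D3(BJ)/def2-SVP, in electronic energy, raises the barrier, counted from the reactant at its lowest located minimum, by 1.3 kcal/mol. Going from the gas phase to a conductor-like polarizable continuum model of acetonitrile at B3LYP-D3(BJ)/def2-SVP, in electronic energy, moves the barrier, counted from the reactant at its lowest located minimum, by 0.1 kcal/mol, which counts as about the same. Going from the gas phase to the SMD (solvation model based on density) continuum model of acetonitrile at B3LYP-D3(BJ)/def2-SVP, in electronic energy, raises the barrier, counted from the reactant at its lowest located minimum, by 1.1 kcal/mol.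

That leaves the destination of the step. The path closes with a reaction energy in electronic energy between the minima at the two ends of the path at ωB97M-V/def2-TZVP//B3LYP-D3(BJ)/def2-SVP in the gas phase that comes to -2.5 kcal/mol. It also shows a reaction energy in electronic energy between the minima at the two ends of the path at B3LYP-D3(BJ)/def2-SVP in the gas phase that comes to -0.2 kcal/mol. The two sides have a reaction energy in electronic energy between the separate, relaxed molecules of the two sides at ωB97M-V/def2-TZVP//B3LYP-D3(BJ)/def2-SVP in the gas phase that comes to 2.7 kcal/mol. The blind forecast of -20.0 kcal/mol for the reaction energy in electronic energy between the separate, relaxed molecules of the two sides at ωB97M-V/def2-TZVP//B3LYP-D3(BJ)/def2-SVP in the gas phase came out 22.7 kcal/mol too low.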